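Question: for the fragmentation `N[C@H:6]([C:3](=O)O)[C@@H:4](O)[O:2]O>>N/[CH:6]=[CH:4]\O.O=[C:3](O)[O:2]O`, say from the structures which bonds change, then follow the computed path and state where its transition state lies, how high it is, and in what sequence the bonds change.

Start with the drawn reactant, `N[C@H:6]([C:3](=O)O)[C@@H:4](O)[O:2]O`. C6 carries the amino group, a hydrogen and the carboxyl carbon C3. Its neighbour C4 carries a hydroxyl group, a hydrogen and the hydroperoxy group, whose inner oxygen is O2. C3 and O2 are therefore substituents on two adjacent carbons. The products are the enol-type alkene `N/[CH:6]=[CH:4]\O`, in which the amino and hydroxyl groups stay on their carbons, and the peroxy acid `O=[C:3](O)[O:2]O`. Reading one side against the other gives the changes. C3-O2 forms. C6-C3 breaks. C4-O2 breaks. C4-C6 rises to a double bond. The atoms C3, C6, C4 and O2 make up a ring of four atoms at the transition state.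

What would one expect from these structures alone? The forecaster reasoned that a carboxyl shift through a four-membered array should be costly, and it thought the carboxyl group a poor migrating group. The forecaster argued that the peroxide oxygen could attack the carbonyl carbon as a nucleophile, and that the hydroxyl and amino groups would support the emerging double bond. The forecaster pictured a bridged arrangement with the carboxyl carbon partly bound to both of its partners. The forecaster concluded that C3-O2 would change before C6-C3, that the path would show two stages through one transition state, and that this transition state would be central.

Now the path itself, from the reactant end. Two conventions are needed. On the energies, barriers are counted from the minimum at the reactant end of the path; unless something else is named they are given in electronic energy, in the gas phase, at B3LYP-D3(BJ)/def2-SVP. On the bonds, by bond order is meant the Wiberg bond order in the IAO basis.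

The place to look at the start is the gap between C3 and O2, set against the two bonds of the reactant that have to go: 1% into the stretch of the path in which the bonds change, the electronic energy at B3LYP-D3(BJ)/def2-SVP in the gas phase stands at 10.2 kcal/mol above the minimum at the reactant end of the path; C3-O2 is 2.23 Å long (bond order 0.07), C6-C3 is 1.52 Å long (0.93), C4-O2 is 1.50 Å long (0.83).

What to watch next is the same set of three contacts at the top of the profile. There, 65% into that stretch the energy stands at 48.1 kcal/mol; C3-O2 is 1.47 Å long (bond order 0.80), C6-C3 is 1.79 Å long (0.58), C4-O2 is 2.34 Å long (0.10). This point is the saddle point: the transition state lies at 65% of the stretch of the path in which the bonds change.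

How high is it? The climb from the reactant end comes out as a 48.1 kcal/mol barrier in electronic energy above the minimum at the reactant end of the path at B3LYP-D3(BJ)/def2-SVP in the gas phase. A single-point energy on the same geometry gives a 51.2 kcal/mol barrier in electronic energy above the minimum at the reactant end of the path at ωB97M-V/def2-TZVP//B3LYP-D3(BJ)/def2-SVP in the gas phase. As to the height, the blind forecast of 38.0 kcal/mol for the barrier in electronic energy above the minimum at the reactant end of the path at B3LYP-D3(BJ)/def2-SVP in the gas phase came out 10.1 kcal/mol too low.

Which bond is how far along at the top? For the departing oxygen, at the transition state, C4-O2 is further along than C6-C3. The midpoints of the changes locate each bond on the path: C4-O2 is half changed at 33% of the stretch of the path in which the bonds change, C3-O2 is half changed at 38% of that stretch, and C6-C3 is half changed at 70% of that stretch.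

On the sequence of the carboxyl transfer: the blind forecast that C3-O2 would change before C6-C3 along the path holds: along the path C6-C3 lags behind C3-O2. The forecast that the path would run in two stages does not hold: along the path the bonds change in one stage. Regarding the place of the saddle point, the forecast that the transition state would be central does not hold: judged by how far the bond changes have come, the transition state is late.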